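`O[CH:6]=[O:3].[H]/N=[C:2](/C)[O:7]C`

The bonds to be made and broken all run among four labelled atoms, C2, O3, C6 and O7, in `O[CH:6]=[O:3].[H]/N=[C:2](/C)[O:7]C>>[H]/N=[C:2](/C)[O:3][CH:6](O)[O:7]C`. What changes in this step is this: two carbon-oxygen bonds form, a carbon-oxygen bond breaks and a carbon-oxygen double bond becomes a single bond; the class of this step holds steps that start from two molecules, taken from a public data set and computed anew, that share one pattern of such changes with it. Membership goes by the changing bonds and by which of them share an atom, not by what else the molecules bear; the largest member has 10 non-hydrogen atoms. One molecule is formic acid, `[O:3]=[CH:6]O`, whose carbon C6 bears a hydrogen and a hydroxyl group and is doubly bonded to O3. The other, `[H]/N=[C:2](/C)[O:7]C`, is an imidate ester: its carbon C2 carries a methyl group, a double bond to a nitrogen that bears a hydrogen, and O7, which in turn carries a methyl group. Both molecules are drawn neutral. Each new bond joins an oxygen of one molecule to the central carbon of the other. On one side O7-C6 forms and C2-O7 breaks, and the oxygen with the methyl group changes its carbon partner. On the other side C2-O3 forms and C6-O3 drops to a single bond. At the saddle point C2, O3, C6 and O7 form a ring of four atoms. In the product, `[H]/N=[C:2](/C)[O:3][CH:6](O)[O:7]C`, O3 is a new bridge between C2 and C6; C6 now bears three oxygens, namely the hydroxyl group, O3 and O7, along with its hydrogen, and C2 bears O3 in place of O7. Both barriers are electronic energies in the gas phase, counted from the separated molecules, on geometries from B3LYP-D3(BJ)/def2-SVP. 55.7 kcal/mol at B3LYP/def2-SVP, 50.9 kcal/mol at B3LYP-D3(BJ)/def2-SVP: this step's barrier moves by -4.8 kcal/mol between the two. The class's own record, 102 steps computed alike: a median move of -4.5 kcal/mol, eight of ten from -6.0 kcal/mol to -3.7 kcal/mol: this step lies inside that span. To estimate the barrier at B3LYP-D3(BJ)/def2-SVP of a next step computed alike, take its barrier at B3LYP/def2-SVP, add the median of the class and keep 1.5 kcal/mol as allowance; eight of ten or more of the counted steps lay inside. With nothing added this step's barriers at B3LYP/def2-SVP and at B3LYP-D3(BJ)/def2-SVP lie 4.8 kcal/mol apart; with the median added the sum reads 51.2 kcal/mol and misses by 0.3 kcal/mol: within the allowance. This step is one of the 102 steps counted.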